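`CO[c:9]1o[cH:7][cH:1][cH:5]1.CO/[CH:4]=[CH:3]/C#N`

Draw the two furans side by side and one group separates them, the one on C9: `CO[c:9]1[cH:5][cH:1][cH:7]o1` carries the methoxy group there and `CS[c:9]1[cH:5][cH:1][cH:7]o1` the methylthio group. Both meet the same partner, `CO/[CH:4]=[CH:3]/C#N`, whose alkene carbons are C3, bearing the cyano group, and C4, bearing a methoxy group. On the furan, C9 is bonded to the ring oxygen, and C7 stands on the other side of that oxygen with a hydrogen. Two bonds form, C9-C3 and C7-C4. The group that changes sits right on an atom that gains a bond.

The forecaster reasoned that the methoxy group would stabilise the furan appreciably and that this stabilisation would be given up as C9 rehybridises. It reasoned that the methylthio group would conjugate less strongly with the ring. The forecaster expected positive character to build at C9 in the transition state. Sulfur should stabilise that charge very effectively, and its softer electron cloud should give attractive contact with the incoming partner. The forecaster judged that all this would outweigh the weaker classical donation of sulfur. The forecaster concluded that the methylthio furan would have the lower barrier and guessed the size of the gap.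

Energies are given in electronic energy at ωB97M-V/def2-TZVP//B3LYP-D3(BJ)/def2-SVP in the gas phase, unless something else is named, and a barrier is counted from the separated molecules. For the order of the two barriers, the blind forecast that the methylthio member would have the lower barrier does not hold: the barrier in electronic energy above the separated molecules at ωB97M-V/def2-TZVP//B3LYP-D3(BJ)/def2-SVP in the gas phase for the methylthio member, 25.7 kcal/mol, is higher than that for the methoxy member, 23.6 kcal/mol. The blind forecast of 1.5 kcal/mol for the gap by which the methylthio member would lie below the other, both barriers taken in electronic energy above the separated molecules at ωB97M-V/def2-TZVP//B3LYP-D3(BJ)/def2-SVP in the gas phase, came out 3.6 kcal/mol too large. Going from one member to the other, the barrier in electronic energy above the separated molecules at ωB97M-V/def2-TZVP//B3LYP-D3(BJ)/def2-SVP in the gas phase of the methylthio member lies 2.1 kcal/mol above that of the methoxy member.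

Now the transition states, where the reacting atoms form a ring of six atoms in each endo structure. The bond at the changed carbon is C9-C3, and C7-C4 forms at the other end of the furan. The optimised structures give the distances for both: C7-C4 at the transition state of the methoxy member, 1.87 Å, is shorter than C9-C3, 2.33 Å. In the sister structure, C7-C4 at the transition state of the methylthio member, 1.85 Å, is shorter than C9-C3, 2.32 Å. The bond orders are of Wiberg's kind, in the IAO basis, at B3LYP-D3(BJ)/def2-SVP. At the transition state of the methoxy member, C9-C3 is less advanced than C7-C4, and C7-C4 is further along than C9-C3 at the transition state of the methylthio member. Across the pair, the two members are about the same in the C9-C3 distance, the C7-C4 distance, the mean share of their change in bond order that the two forming bonds have made and the synchronicity, all at the transition state. The transition state is central in both members.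

The step ends at the bridged adducts, `CO[C@H]1[C@@H]2C=C[C@@](OC)(O2)[C@@H]1C#N` for the methoxy member and `CO[C@H]1[C@@H]2C=C[C@@](SC)(O2)[C@@H]1C#N` for the methylthio member. In the calculation, the reaction energy in electronic energy between the separate, relaxed molecules of the two sides at ωB97M-V/def2-TZVP//B3LYP-D3(BJ)/def2-SVP in the gas phase for the methoxy member, -11.7 kcal/mol, is lower than that for the methylthio member, -9.5 kcal/mol. For a second pair of computed barriers, the barrier in electronic energy above the separated molecules at B3LYP-D3(BJ)/def2-SVP in the gas phase for the methoxy member, 20.3 kcal/mol, is lower than that for the methylthio member, 21.6 kcal/mol.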